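`[H]/[N:1]=[C:4](/N)[CH:5]=[O:8]`

C5-N1, C4-O8, C5-O8 and C4-N1 are the bonds at stake in `[H]/[N:1]=[C:4](/N)[CH:5]=[O:8]>>N[C:4]12[O:8][CH:5]1[NH:1]2`. A class here gathers steps in which the same bonds change; in this step a carbon-nitrogen bond forms, a carbon-oxygen bond forms, a carbon-nitrogen double bond becomes a single bond and a carbon-oxygen double bond becomes a single bond; its fellow members are steps that start from one molecule, from two public data sets, recomputed here. For the class it counts which bonds change and which of them share an atom, nothing else in the molecule; no member has more than 8 non-hydrogen atoms. The reactant is an open chain of five heavy atoms with two double bonds, one on each of two neighbouring carbons. C4 is an amidine carbon: it holds the amino group by a single bond, N1 by a double bond, and C5 by a single bond. N1 carries one hydrogen. C5 is an aldehyde carbon, with one hydrogen and a double bond to O8, and O8 is terminal. Note to self, the new bonds cross: the end atom of each double bond bonds to the carbon of the other double bond. C5-N1 forms, C4-O8 forms, C5-O8 drops to a single bond and C4-N1 drops to a single bond. At the saddle point the reacting atoms form a ring of four atoms, running N1, C4, O8, C5. The product is bicyclic: two three-membered rings, one closed through N1 and one through O8, share the carbon-carbon edge. In it C4 bears the amino group, C5 and N1 bear one hydrogen each, and O8 bears none. Gas phase, electronic energies, barriers from the minimum at the reactant end of the path; the geometries come from B3LYP-D3(BJ)/def2-SVP. This step's barrier is 87.5 kcal/mol at B3LYP-D3(BJ)/def2-SVP and 83.0 kcal/mol at ωB97M-V/def2-TZVP: it moves by -4.5 kcal/mol. The 36 steps of its class computed alike show -4.5 kcal/mol in the median for that change, eight of ten between -8.3 kcal/mol and -3.0 kcal/mol: this step lies inside that span. For a next step of this class computed alike, add the class's median to its barrier at B3LYP-D3(BJ)/def2-SVP and allow 3.8 kcal/mol either way for the barrier at ωB97M-V/def2-TZVP: the sum lay that near in eight of ten or more of the steps counted. Two distances for this step: 4.5 kcal/mol between its barriers at B3LYP-D3(BJ)/def2-SVP and at ωB97M-V/def2-TZVP as they stand, 0.0 kcal/mol once the median is added (83.0 kcal/mol): the latter is within the allowance. The 36 steps counted include this step.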